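`CO[c:9]1[cH:7][cH:1]o[cH:2]1.C[N:6]=[O:3]`

Look at the ring of atoms in which the bonds change. Trace it with me: C1, C7, C9 and C2 come from the five-membered ring of `CO[c:9]1[cH:7][cH:1]o[cH:2]1`, while N6 and O3 come from `C[N:6]=[O:3]`. At the saddle point these reacting atoms form a ring of six, and the approach is endo.

What do the drawn structures tell you? Two new bonds: C1-N6 forms and C2-O3 forms. Inside the carbon chain, C7-C9 rises to a double bond. C1-C7 drops to a single bond, and C9-C2 drops to a single bond as well. N6-O3 drops to a single bond too. The methoxy group stands on C9, next to C2, and the ring oxygen of the starting heterocycle ends as a bridge between C1 and C2 in the product `CO[C:9]1=[CH:7][C@H:1]2O[C@@H:2]1[O:3][N:6]2C`.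

Where do the structures come from? The saddle point and the minima on both sides were optimised at B3LYP-D3(BJ)/def2-SVP in the gas phase; the other levels are single points on those structures.

Now the questions. How high is the barrier at the level of the geometries? What do the other two levels say for the same saddle point? And what does each say about the reaction energy?

One convention before any number: what follows is electronic energy at B3LYP-D3(BJ)/def2-SVP in the gas phase wherever nothing else is named, with each barrier counted from the separated molecules.

For the barriers, keeping the structures of the saddle point and of the minima on both sides as B3LYP-D3(BJ)/def2-SVP gave them, the barrier in electronic energy above the separated molecules in the gas phase is 14.0 kcal/mol at B3LYP-D3(BJ)/def2-SVP, 12.7 kcal/mol at B3LYP-D3(BJ)/6-31G(d) and 10.8 kcal/mol at PBE0-D3(BJ)/def2-SVP.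

Then the two sides of the equation. At the geometries' own level you find a reaction energy in electronic energy between the separate, relaxed molecules of the two sides at B3LYP-D3(BJ)/def2-SVP in the gas phase that comes to -9.2 kcal/mol. With the other basis set the calculation has a reaction energy in electronic energy between the separate, relaxed molecules of the two sides at B3LYP-D3(BJ)/6-31G(d)//B3LYP-D3(BJ)/def2-SVP in the gas phase that comes to -11.3 kcal/mol. The third level yields a reaction energy in electronic energy between the separate, relaxed molecules of the two sides at PBE0-D3(BJ)/def2-SVP//B3LYP-D3(BJ)/def2-SVP in the gas phase that comes to -16.0 kcal/mol.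

What remains is the shift of each barrier against the starting level, in the same order. To begin, going from B3LYP-D3(BJ)/def2-SVP to B3LYP-D3(BJ)/6-31G(d)//B3LYP-D3(BJ)/def2-SVP, in electronic energy in the gas phase, lowers the barrier, counted from the separated molecules, by 1.3 kcal/mol. Next, going from B3LYP-D3(BJ)/def2-SVP to PBE0-D3(BJ)/def2-SVP//B3LYP-D3(BJ)/def2-SVP, in electronic energy in the gas phase, lowers the barrier, counted from the separated molecules, by 3.2 kcal/mol.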